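Start with the groups on and next to the reacting atoms, as drawn in this reaction: `C[C:9]([C+](C(F)(F)F)[CH:4]=[CH2:5])=[CH2:3]>>C[C:9]1=C(C(F)(F)F)[CH+:4][CH2:5][CH2:3]1`. The step drawn here, read from left to right, is a 4 pi electrocyclic ring closure of a pentadienyl cation.

What do you see on the left? You see an open chain of five carbons with a formal positive charge on its middle atom, the one chain carbon that has no label. That cationic carbon bears the trifluoromethyl group. Which atoms flank it? On one side stands C4, which carries one hydrogen and is double-bonded to the methylene end C5. On the other side stands C9, which bears a methyl group and is double-bonded to the methylene end C3. So the two atoms at the ends of the chain, C3 and C5, each carry two hydrogens and no other group, and the methyl and trifluoromethyl groups both sit on inner atoms of the chain.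

Which bonds change? C5-C3 forms, joining the two methylene ends. C5-C4 drops to a single bond, and C9-C3 drops to a single bond. Does any bond break? None does: both of those links stay in place as single bonds. No atom enters or leaves, and reactant and product are isomers, each of them a cation.

What is new on the right? There is a ring of five carbons. In that ring, a double bond now joins C9 to the carbon bearing the trifluoromethyl group, and the formal positive charge sits on C4, which keeps its one hydrogen.

Electronic energies in the gas phase, barriers from the reactant at its lowest located minimum; both levels on geometries from B3LYP-D3(BJ)/def2-SVP.

This step's barrier reads 1.2 kcal/mol at B3LYP-D3(BJ)/def2-SVP and 0.9 kcal/mol at B3LYP-D3(BJ)/def2-TZVP, a move by -0.3 kcal/mol. For that change the class's median is 0.0 kcal/mol over 188 steps computed alike; eight of ten lie between -0.8 kcal/mol and +0.4 kcal/mol; this step lies inside that span. The class's median move, 0.0 kcal/mol, is small: what counts on a next step of this class computed alike is the allowance: the barrier at B3LYP-D3(BJ)/def2-SVP with the median added came within 0.8 kcal/mol of the barrier at B3LYP-D3(BJ)/def2-TZVP in eight of ten or more of these steps. On this step itself 1.2 kcal/mol with the median added gives 1.2 kcal/mol, 0.3 kcal/mol from the 0.9 kcal/mol at B3LYP-D3(BJ)/def2-TZVP: within that allowance; with nothing added the two barriers lie 0.3 kcal/mol apart; this step is one of the 188 steps counted.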